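In `C[CH:8]=[N+:7]=[N-:1].CS[C:2](C)=[CH2:4]>>CS[C@@:2]1(C)[C@H:8](C)[N:7]=[N:1][CH2:4]1`, C8 carries a methyl group and one hydrogen and is bound to N7, and N1 stands at the end of that chain. C2 carries a methyl group and a methylthio group, and C4 is a methylene end. As drawn, from left to right, this step is a 1,3-dipolar cycloaddition of a diazo compound to an alkene. The bonds C8-C2 and N1-C4 form, and a ring of five atoms closes in the product. C2-C4 drops to a single bond, and so does C8-N7.

The forecaster reasoned that C8 would be the nucleophilic end of the dipole and, mistakenly, that the sulfur on C2 would make that carbon electron-rich too, when in fact the sulfur enriches the far carbon, C4. On that premise, the forecaster judged the pairing of C8 with C2 to be mismatched. It expected further cost from the methyl group on C8 and from the two substituents on C2. The forecaster concluded that these costs would push the barrier upward. The forecaster reasoned that two new sigma bonds in place of two pi units should make the step strongly downhill. It expected the lost stabilisation of the dipole, the new ring and the quaternary carbon at C2 to temper that gain.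

Here the level is ωB97M-V/def2-TZVP//B3LYP-D3(BJ)/def2-SVP in the gas phase, energies are told in electronic energy and a barrier is measured from the separated molecules, save where something else is named. For this step the calculation finds a barrier of 15.7 kcal/mol above the separated molecules, in electronic energy at ωB97M-V/def2-TZVP//B3LYP-D3(BJ)/def2-SVP in the gas phase. The blind forecast of 22.0 kcal/mol for the barrier in electronic energy above the separated molecules at ωB97M-V/def2-TZVP//B3LYP-D3(BJ)/def2-SVP in the gas phase came out 6.3 kcal/mol too high.

The complex that the two molecules form is a second starting point. Its count yields a barrier of 19.4 kcal/mol above the complex of the two partners, in electronic energy at ωB97M-V/def2-TZVP//B3LYP-D3(BJ)/def2-SVP in the gas phase. How far apart do the two zeros lie? Counted from the complex of the two partners the barrier in electronic energy at B3LYP-D3(BJ)/def2-SVP in the gas phase is 5.3 kcal/mol higher than counted from the separated molecules. Keep basis-set superposition in mind: with a double-zeta basis, partners that sit close use each other's basis functions, so the complex and the saddle point both come out a few kcal/mol too low relative to the separated molecules.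

The same geometries can also be taken to other methods. On the geometries optimised at B3LYP-D3(BJ)/def2-SVP, the saddle point's and those of the minima on both sides, the barrier in electronic energy above the separated molecules in the gas phase comes to 12.0 kcal/mol at B3LYP-D3(BJ)/def2-SVP, 19.1 kcal/mol at B3LYP/6-31G(d), 10.7 kcal/mol at B3LYP-D3(BJ)/6-31G(d), 15.4 kcal/mol at ωB97X-D/def2-SVP and 15.7 kcal/mol at ωB97M-V/def2-TZVP. Each of these values can also be read as a shift. In that reckoning, with B3LYP-D3(BJ)/def2-SVP as the reference, B3LYP/6-31G(d)//B3LYP-D3(BJ)/def2-SVP gives a barrier, counted from the separated molecules, that is 7.1 kcal/mol higher, in electronic energy in the gas phase. Next, with B3LYP-D3(BJ)/def2-SVP as the reference, B3LYP-D3(BJ)/6-31G(d)//B3LYP-D3(BJ)/def2-SVP gives a barrier, counted from the separated molecules, that is 1.3 kcal/mol lower, in electronic energy in the gas phase. Last, with B3LYP-D3(BJ)/def2-SVP as the reference, ωB97X-D/def2-SVP//B3LYP-D3(BJ)/def2-SVP gives a barrier, counted from the separated molecules, that is 3.4 kcal/mol higher, in electronic energy in the gas phase.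

Where does the step lead? The path has a reaction energy that comes to -35.1 kcal/mol between the minima at the two ends of the path, in electronic energy at ωB97M-V/def2-TZVP//B3LYP-D3(BJ)/def2-SVP in the gas phase. The same path shows a reaction energy that comes to -27.3 kcal/mol between the minima at the two ends of the path, in electronic energy at B3LYP-D3(BJ)/def2-SVP in the gas phase. The calculation adds a reaction energy that comes to -39.3 kcal/mol between the separate, relaxed molecules of the two sides, in electronic energy at ωB97M-V/def2-TZVP//B3LYP-D3(BJ)/def2-SVP in the gas phase. The blind forecast of -35.0 kcal/mol for the reaction energy in electronic energy between the separate, relaxed molecules of the two sides at ωB97M-V/def2-TZVP//B3LYP-D3(BJ)/def2-SVP in the gas phase came out 4.3 kcal/mol too high.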